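Which bonds have to be made and which have to be broken, named by their atom labels, in `Cl[C:5]#[N+:4][O-:3].COc1ccc(C[C:2]#[CH:7])cc1>>COc1ccc(C[c:2]2[o:3][n:4][c:5](Cl)[cH:7]2)cc1`?

The step drawn here, read from left to right, is a 1,3-dipolar cycloaddition of a nitrile oxide to an alkyne.

Two bonds form, C5-C7 and O3-C2. Each joins an atom of one reactant to an atom of the other.

Which bonds are gone on the product side? No pair of atoms bonded on the left stands apart on the right. C5-N4 and C7-C2 are each drawn as triple bonds on the left and as double bonds in the product's ring.

What are the two molecules on the left? The first is a nitrile oxide, a chain of three heavy atoms, C5, N4 and O3, with chlorine on the carbon end. As drawn, N4 carries a formal positive charge and O3 a formal negative charge. The second is a terminal alkyne whose other end is joined through a methylene group to a benzene ring, and that ring bears a methoxy group in the para position.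

What sits at each reacting atom? C5 bears the chlorine, C7 bears the alkyne's hydrogen, and C2 bears the methylene group. O3 and N4 have no substituent beyond each other and their ring partners.

What is the molecule on the right? It is a neutral isoxazole, a five-membered ring of three carbons, one nitrogen and one oxygen. C2 lies next to O3, and C5 lies next to N4, with C7 between C2 and C5. The chlorine and the methoxybenzyl group are its two substituents.

Each reaction energy is taken between the separate, relaxed molecules of the two sides; both levels are run on one set of geometries, from B3LYP-D3(BJ)/def2-SVP; the comparison is of electronic energies in the gas phase.

This step's reaction energy is -93.9 kcal/mol at B3LYP-D3(BJ)/def2-SVP and -89.2 kcal/mol at B3LYP-D3(BJ)/def2-TZVP: a shift of +4.7 kcal/mol.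

For this class (231 counted steps), shifts run from +5.4 kcal/mol to +7.7 kcal/mol in eight cases of ten, with a median of +6.5 kcal/mol; among those counted, this step lies under that span.

As to a further step of the class, its reaction energy at B3LYP-D3(BJ)/def2-SVP plus 6.5 kcal/mol stands for the one at B3LYP-D3(BJ)/def2-TZVP, give or take 1.2 kcal/mol (how far that span reaches from its median); it is the shift's spread that the margin measures: how near either level comes to the true value is another matter.

For this step the rule yields -93.9 kcal/mol plus 6.5 kcal/mol, that is -87.4 kcal/mol, against -89.2 kcal/mol at B3LYP-D3(BJ)/def2-TZVP, a gap of 1.8 kcal/mol, outside the margin.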